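First thought on seeing `C[C:2](=O)[O:6][CH:9](O)O`: the forecaster reasoned that H9 should leave C9 as a hydride. It reasoned that C9, with its three oxygen neighbours, would give that hydrogen up readily. The forecaster pictured C2 as the electrophilic carbon that would take it.

What the drawn structures say for themselves is short. The whole step is `C[C:2](=O)[O:6][CH:9](O)O>>C[CH:2]=O.O[C:9](O)=[O:6]`. H9 is bonded to C9 in the reactant and to C2 in the product, so C2-H9 forms and H9-C9 breaks. C2-O6 breaks as well, which splits the molecule into `C[CH:2]=O` and `[O:6]=[C:9](O)O`. C9-O6 rises to a double bond. The reacting atoms C2, O6, C9 and H9 make a ring of four atoms at the transition state.

On the barrier, the forecaster argued that a hydrogen bridging two carbons in so small a ring would have poor overlap. It reasoned that the carbon-oxygen bond would be cleaved with scant compensation, which should make the step costly. The forecaster thought the two hydroxyl groups on C9 would ease the release of the hydrogen, so it expected a barrier below that of an unactivated hydride shift. On geometry, the forecaster pictured the hydrogen roughly in the middle between its two carbons and expected a central transition state. It guessed that the forming bond to C2 would be somewhat longer than the breaking bond to C9.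

Now the calculation, geometry before energies. The saddle point shows lengths of 1.40 Å for C2-H9 and 1.40 Å for H9-C9 and 1.77 Å for C2-O6 at the transition state. For my own later reading: by bond order is meant the Wiberg bond order in the IAO basis, by charge the IAO charge, at B3LYP-D3(BJ)/def2-SVP on the data set's geometries. At the saddle point the calculation gives a bond order of 0.40 for C2-H9 at the transition state, a bond order of 0.41 for H9-C9 and a bond order of 0.46 for C2-O6. The fourth edge of the ring has a bond order of 1.19 for C9-O6. On how far each has come: C2-H9 has made 44% of its change in bond order, and H9-C9 has made 55% of its change in bond order. For the carbon-oxygen cleavage, C2-O6 has made 58% of its change in bond order. Over the set, on average the three forming and breaking bonds stand at 53% of their change in bond order. The charge question matters for the hydride idea, and the calculation gives H9 with a charge of 0.02 e, beside C9 with a charge of 0.61 e and C2 with a charge of 0.43 e.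

Convention for the energies: barriers are counted from the reactant as the data set optimised it on its own; unless something else is named they are given in electronic energy, in the gas phase, at B3LYP-D3/TZVP. The energies are the RGD1 data set's own, at B3LYP-D3/TZVP; the set assigned the saddle point to this reaction with a trained classifier and reports no path followed from it at a DFT level; bond orders and charges are ours, at B3LYP-D3(BJ)/def2-SVP on the data set's geometries. The calculation gives a barrier of 60.2 kcal/mol in electronic energy at B3LYP-D3/TZVP in the gas phase (above the reactant as the data set optimised it on its own). For the balance between the two sides it gives a reaction energy of 17.0 kcal/mol in electronic energy at B3LYP-D3/TZVP in the gas phase (between the molecules of the two sides, each as the data set optimised it on its own). For the way back it gives a 43.2 kcal/mol reverse barrier in electronic energy at B3LYP-D3/TZVP in the gas phase (above the separate products, each as the data set optimised it on its own).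

Verdicts, item by item. On the height: the blind forecast of 38.0 kcal/mol for the barrier in electronic energy at B3LYP-D3/TZVP in the gas phase (above the reactant as the data set optimised it on its own) came out 22.2 kcal/mol too low. On the look of the saddle point: the blind forecast that the transition state would be central holds: the transition state is central. On the new bond to hydrogen: the blind forecast of 1.40 Å for C2-H9 at the transition state came out exactly right, which counts as a hit. On the old bond to hydrogen: the forecast of 1.30 Å for H9-C9 came out 0.10 Å too short, which counts as a hit.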